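`COC(=O)[C:10]1=[CH:8][CH:4]=[CH:2][CH2:5][S:6](=O)(=O)[CH2:7]1`

Take the sulfur S6 with its two oxygens, and the two methylene carbons C5 and C7 bonded to it, in this reaction: `COC(=O)[C:10]1=[CH:8][CH:4]=[CH:2][CH2:5][S:6](=O)(=O)[CH2:7]1>>COC(=O)[C:10](/[CH:8]=[CH:4]\[CH:2]=[CH2:5])=[CH2:7].O=[S:6]=O`. As drawn, from left to right, this step is a cheletropic loss of sulfur dioxide from a 2,7-dihydrothiepine 1,1-dioxide to a hexa-1,3,5-triene whose middle double bond is cis along the chain.

What does the reactant hold? Its ring has seven atoms, six carbons and one sulfur. A methyl ester group sits on C10, the ring carbon bonded to C7, and C8, C4 and C2 carry one hydrogen each. C5 is bonded to C2, and that link closes the carbon stretch from C5 round to C7 through S6. What do you find on the right-hand side? You find two molecules. One is sulfur dioxide, which is S6 with its two oxygens. The other is an open chain of six carbons, in the order C5, C2, C4, C8, C10, C7, with the ester group on C10 and a methylene group at each end. Which bonds are gone? C5-S6 and C7-S6 break. Which bonds are new? C5-C2, C4-C8 and C10-C7 each rise to a double bond, while C2-C4 and C8-C10, the two ring double bonds, each drop to a single bond.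

The comparison is of electronic energies in the gas phase; reaction energies are differences between the separate, relaxed molecules of the two sides; one set of geometries, optimised at B3LYP-D3(BJ)/def2-SVP, serves both levels. This step's reaction energy reads 18.1 kcal/mol at B3LYP-D3(BJ)/def2-SVP and 24.7 kcal/mol at ωB97M-V/def2-TZVP, a shift of +6.6 kcal/mol. Among the 137 steps counted for this class, the median shift is +7.2 kcal/mol and eight of ten fall between +5.3 kcal/mol and +8.6 kcal/mol; this step, one of those counted, lies inside that span. For a further step of this class, the estimate of the reaction energy at ωB97M-V/def2-TZVP is the value at B3LYP-D3(BJ)/def2-SVP plus 7.2 kcal/mol, give or take 1.9 kcal/mol (how far that span reaches from its median); the margin tells how well the one level can stand in for the other in this class, not how accurate either is. On this step: 18.1 kcal/mol plus 7.2 kcal/mol gives 25.3 kcal/mol; at ωB97M-V/def2-TZVP the calculation gives 24.7 kcal/mol; the difference, 0.6 kcal/mol, is inside the margin.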